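Note to self: in `COC(=O)[N-:2][N+:9](C)=[CH2:3].NC(=O)[CH:5]=[CH2:8]>>COC(=O)[N:2]1[N:9](C)[CH2:3][CH2:8][C@@H:5]1C(N)=O`, read the groups at the reacting atoms off the drawing before anything else. As drawn, from left to right, this step is a 1,3-dipolar cycloaddition of an azomethine imine to an alkene. N2 bears a methoxycarbonyl group and a formal negative charge. Its neighbour N9 bears a methyl group and a formal positive charge, and N9 is double-bonded to C3, a methylene end. That whole molecule is the dipole, `[CH2:3]=[N+:9](C)[N-:2]C(=O)OC`. The alkene is acrylamide, `[CH2:8]=[CH:5]C(N)=O`: C5 bears a carbamoyl group and one hydrogen, and C8 is the methylene end. On the product side stands one neutral molecule, `COC(=O)[N:2]1[C@@H:5](C(N)=O)[CH2:8][CH2:3][N:9]1C`, with a five-membered ring made of N2, N9, C3, C8 and C5. Two bonds form. C3-C8 is the new bond between the two methylene ends, and N2-C5 is the new bond between the negatively charged nitrogen and the carbon bearing the carbamoyl group. C3-N9 drops to a single bond, and C8-C5 drops to a single bond. The formal charges on N2 and N9 are gone from the product. C5 is a stereocentre there, drawn as one configuration, and its ring neighbours are N2 and C8. One set of geometries, optimised at B3LYP-D3(BJ)/def2-SVP, serves both levels; reaction energies are differences between the separate, relaxed molecules of the two sides; the energies are electronic, in the gas phase. From B3LYP-D3(BJ)/def2-SVP to B3LYP-D3(BJ)/def2-TZVP this step's reaction energy goes from -57.0 kcal/mol to -46.9 kcal/mol: a shift of +10.1 kcal/mol. Within the class, over 238 counted steps, the median shift is +8.8 kcal/mol, with eight of ten between +8.0 kcal/mol and +10.1 kcal/mol; this step is among those counted and lies at the upper end of that span. With a further step of this class in hand, add 8.8 kcal/mol to its reaction energy at B3LYP-D3(BJ)/def2-SVP to estimate the one at B3LYP-D3(BJ)/def2-TZVP, give or take 1.3 kcal/mol, that span's farthest reach from its median; that margin is on the change of level alone. For this step the rule yields -57.0 kcal/mol plus 8.8 kcal/mol, that is -48.2 kcal/mol; at B3LYP-D3(BJ)/def2-TZVP the calculation gives -46.9 kcal/mol; the two values lie 1.3 kcal/mol apart, inside the margin.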